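Student: In this step, `c1(c[n+]([O-])c(cc1)N)N/C(NC#N)=N/[C@@H]1[C@]2(C)CC[C@H](C1)[CH2:3]2.[N:4]1(C(c2ccccc2C1=O)=O)[O:9]>>Nc1ccc(c[n+]1[O-])N/C(NC#N)=N/[C@@H]1[C@]2([CH:3][C@@H](C1)CC2)C.C1(c2c(cccc2)C(=O)[N:4]1[OH:9])=O`, what happens to the hydrogen named H3?

Tutor: Where does H3 stand at the saddle point, between C3 and O9? Let us read the drawing patiently before we touch a number.

In kind, the step is a hydrogen atom transfer to the phthalimide N-oxyl radical.

On the left, C3 is a ring methylene of the substrate. It forms the one-carbon bridge of the bicyclic skeleton, bonded to the quaternary ring carbon that bears the methyl group and, on its other side, to a ring methine carbon. The side chain with the cyano group and the substituted pyridine ring sits on another ring carbon, next to that quaternary carbon. The phthalimide oxyl carries its unpaired electron on O9, which is bonded to N4, and N4 stands between the two carbonyl groups of the imide ring.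

C3-H3 breaks and H3-O9 forms. In the products, C3 is a radical carbon bearing one hydrogen, and O9 bears the former H3.

That leaves three questions. How far is H3 from C3 and from O9 at the saddle point? What happens to N4-O9, drawn single on both sides? How high is the climb, and where does the step finish?

In the reactants we read C3-H3 measuring 1.09 Å at the start of the path. The saddle point shows 1.18 Å for H3-O9 and 1.35 Å for C3-H3. The products have H3-O9 measuring 0.99 Å at the path's product end.

Now the neighbouring bond on the oxygen: the calculation yields N4-O9 measuring 1.26 Å at the path's reactant end, N4-O9 measuring 1.33 Å in the transition structure and N4-O9 measuring 1.36 Å at the path's product end.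

Now the energies. Values are gas-phase free energy (low modes after Grimme, 298 K, 1 atm), measured from the complex of the two partners. The origin of both geometries and energies is the neural network potential OrbMol v2. The potential approximates ωB97M-V with def2-TZVPD. Every electronic energy holds a correction from a small network trained on related steps at the potential's target DFT level.

The climb to the saddle point is an activation barrier of 22.6 kcal/mol. For the products, the step comes out with a reaction energy of 18.7 kcal/mol from the first minimum to the last, with the products together as one complex. The start is one located arrangement of the partners, in one conformer, which need not be the lowest. Thermal terms come from the potential without the correction.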